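Which bonds have to be made, and which broken, in `CO[C:8]([CH:3]=[CH2:6])=[CH2:7].O=C1C=C(F)C(=O)[CH:5]=[CH:2]1>>CO[C:8]1=[CH:3][CH2:6][C@@H:5]2C(=O)C(F)=CC(=O)[C@@H:2]2[CH2:7]1`? Two bonds form, C6-C5 and C7-C2, and no bond breaks. Now read the rest off the drawing. C6-C3 drops to a single bond, C8-C7 drops to a single bond, and C5-C2 drops to a single bond, while C3-C8 rises to a double bond.

Where do these atoms sit? C3, C6, C7 and C8 make up the open carbon chain of the diene `[CH2:6]=[CH:3][C:8](=[CH2:7])OC`, and the methoxy group stands on C8. C5 and C2 are neighbours in the ring of `O=C1[CH:2]=[CH:5]C(=O)C(F)=C1`, a ring of six atoms that also carries two carbonyl groups and a fluorine. Walk round the new connections in `CO[C:8]1=[CH:3][CH2:6][C@@H:5]2C(=O)C(F)=CC(=O)[C@@H:2]2[CH2:7]1` and you trace a new ring of six carbons: C8, C3, C6, C5, C2 and C7. The step drawn here, read from left to right, is a Diels-Alder reaction.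

Where does the geometry come from? The saddle point and the minima on both sides were optimised at B3LYP-D3(BJ)/def2-SVP. At that saddle point the reacting atoms form a ring of six atoms, and the transition state is endo: the rest of the ring that holds C5 and C2 points towards the diene's two inner carbons, C3 and C8. Every other level you meet here is a single point on those same geometries.

So two questions are open. How high is the barrier at the geometry's own level? And how far does that number differ at the other levels, with the structures left as they are?

What follows is electronic energy at B3LYP-D3(BJ)/def2-SVP in the gas phase wherever nothing else is named, with each barrier counted from the separated molecules. The calculation gives a 4.9 kcal/mol barrier at B3LYP-D3(BJ)/def2-SVP in the gas phase, in electronic energy, above the separated molecules. And the two ends of the path? For those, the step has a -44.5 kcal/mol reaction energy at B3LYP-D3(BJ)/def2-SVP in the gas phase, in electronic energy, between the separate, relaxed molecules of the two sides.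

Now take the other levels one at a time, beginning with PBE0-D3(BJ)/def2-TZVP. Here the saddle point comes out with a 6.1 kcal/mol barrier at PBE0-D3(BJ)/def2-TZVP//B3LYP-D3(BJ)/def2-SVP in the gas phase, in electronic energy, above the separated molecules. The two ends of the step stand at a -48.2 kcal/mol reaction energy at PBE0-D3(BJ)/def2-TZVP//B3LYP-D3(BJ)/def2-SVP in the gas phase, in electronic energy, between the separate, relaxed molecules of the two sides. How large is the shift? In electronic energy in the gas phase, the change from B3LYP-D3(BJ)/def2-SVP to PBE0-D3(BJ)/def2-TZVP//B3LYP-D3(BJ)/def2-SVP raises the barrier, counted from the separated molecules, by 1.2 kcal/mol.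

Take M06-2X/def2-TZVP next, on the same structures. The single point assigns the saddle point a 12.2 kcal/mol barrier at M06-2X/def2-TZVP//B3LYP-D3(BJ)/def2-SVP in the gas phase, in electronic energy, above the separated molecules. Its figure for the two ends is a -43.2 kcal/mol reaction energy at M06-2X/def2-TZVP//B3LYP-D3(BJ)/def2-SVP in the gas phase, in electronic energy, between the separate, relaxed molecules of the two sides. And the shift this time? In electronic energy in the gas phase, the change from B3LYP-D3(BJ)/def2-SVP to M06-2X/def2-TZVP//B3LYP-D3(BJ)/def2-SVP raises the barrier, counted from the separated molecules, by 7.3 kcal/mol.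

That leaves ωB97X-D/6-311+G(d,p). You can now read off an 11.3 kcal/mol barrier at ωB97X-D/6-311+G(d,p)//B3LYP-D3(BJ)/def2-SVP in the gas phase, in electronic energy, above the separated molecules. For the two ends, the same single points yield a -47.5 kcal/mol reaction energy at ωB97X-D/6-311+G(d,p)//B3LYP-D3(BJ)/def2-SVP in the gas phase, in electronic energy, between the separate, relaxed molecules of the two sides. What is the shift here? In electronic energy in the gas phase, the change from B3LYP-D3(BJ)/def2-SVP to ωB97X-D/6-311+G(d,p)//B3LYP-D3(BJ)/def2-SVP raises the barrier, counted from the separated molecules, by 6.4 kcal/mol.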